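Take the drawing first: `C[C:2]1(C)[CH:6]=[CH:8][C:4](c2ccccc2Cl)=[CH:1][S:7]1>>C[C:2](C)=[CH:6]/[CH:8]=[C:4](/c1ccccc1Cl)[CH:1]=[S:7]`. The left-hand molecule is a six-membered ring with one sulfur in it. What sits around that sulfur? On one side you find C2, a saturated carbon carrying two methyl groups. On the other side you find C1, which carries one hydrogen. C4, next to C1, carries an ortho-chlorophenyl group.

Which bonds must change? S7-C2 breaks. S7-C1 rises to a double bond. C2-C6 rises to a double bond, and so does C8-C4. C6-C8 drops to a single bond, and C4-C1 drops to a single bond.

The step drawn here, read from left to right, is a six-electron ring opening of a 2H-thiopyran, in which the bond from sulfur to the saturated ring carbon breaks, to an open-chain thiocarbonyl compound with a cis middle double bond.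

What would you predict from these structures alone? The forecaster reasoned that the product's carbon-sulfur double bond was a weak group and that losing a strong sigma bond would cost energy. It thought the alkene carrying the two methyl groups would give some of that back. The ring form should therefore be the more stable one, and the opening should cost energy overall. The forecaster expected those methyl groups to ease the barrier because positive charge should build on tertiary C2 in the transition state. It expected the saddle point to lie somewhat above the product.

Now you need a convention for the energies. Here the level is ωB97M-V/def2-TZVP//B3LYP-D3(BJ)/def2-SVP in the gas phase, energies are told in electronic energy and a barrier is measured from the reactant at its lowest located minimum, save where something else is named.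

How high is the climb? The calculation gives a barrier that comes to 31.9 kcal/mol above the reactant at its lowest located minimum, in electronic energy at ωB97M-V/def2-TZVP//B3LYP-D3(BJ)/def2-SVP in the gas phase. The blind forecast of 27.0 kcal/mol for the barrier in electronic energy above the reactant at its lowest located minimum at ωB97M-V/def2-TZVP//B3LYP-D3(BJ)/def2-SVP in the gas phase proved 4.9 kcal/mol too low.

What happens when you leave the bare electronic energy? Zero-point energy is the energy of vibration that every molecule keeps even in its lowest state. With that term in place you get a barrier that comes to 30.4 kcal/mol above the reactant at its lowest located minimum, in electronic energy with zero-point energy at ωB97M-V/def2-TZVP//B3LYP-D3(BJ)/def2-SVP in the gas phase. Move on to enthalpy and you have a barrier that comes to 30.5 kcal/mol above the reactant at its lowest located minimum, in enthalpy at ωB97M-V/def2-TZVP//B3LYP-D3(BJ)/def2-SVP in the gas phase. The harmonic free energy gives a barrier that comes to 30.1 kcal/mol above the reactant at its lowest located minimum, in free energy (harmonic, 1 atm) at ωB97M-V/def2-TZVP//B3LYP-D3(BJ)/def2-SVP in the gas phase. Treat the low modes after Grimme and you read a barrier that comes to 30.1 kcal/mol above the reactant at its lowest located minimum, in free energy (low modes after Grimme, 1 atm) at ωB97M-V/def2-TZVP//B3LYP-D3(BJ)/def2-SVP in the gas phase. Now change the standard state. The harmonic treatment shows a barrier that comes to 30.1 kcal/mol above the reactant at its lowest located minimum, in free energy (harmonic, 1 M) at ωB97M-V/def2-TZVP//B3LYP-D3(BJ)/def2-SVP in the gas phase, and the Grimme treatment shows a barrier that comes to 30.1 kcal/mol above the reactant at its lowest located minimum, in free energy (low modes after Grimme, 1 M) at ωB97M-V/def2-TZVP//B3LYP-D3(BJ)/def2-SVP in the gas phase.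

From where have you been counting? Change the starting point of the count and you find a barrier that comes to 32.0 kcal/mol above the minimum at the reactant end of the path, in electronic energy at ωB97M-V/def2-TZVP//B3LYP-D3(BJ)/def2-SVP in the gas phase.

Where does the step lead? The opening costs a reaction energy that comes to 19.6 kcal/mol between the reactant and the product, each at its lowest located minimum, in electronic energy at ωB97M-V/def2-TZVP//B3LYP-D3(BJ)/def2-SVP in the gas phase. The path shows a reaction energy that comes to 25.9 kcal/mol between the minima at the two ends of the path, in electronic energy at ωB97M-V/def2-TZVP//B3LYP-D3(BJ)/def2-SVP in the gas phase. The geometry method gives a reaction energy that comes to 19.6 kcal/mol between the minima at the two ends of the path, in electronic energy at B3LYP-D3(BJ)/def2-SVP in the gas phase. The blind forecast of 11.0 kcal/mol for the reaction energy in electronic energy between the reactant and the product, each at its lowest located minimum at ωB97M-V/def2-TZVP//B3LYP-D3(BJ)/def2-SVP in the gas phase proved 8.6 kcal/mol too low.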